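In `C/[N:6]=[CH:9]/[CH:2]=[CH:1]\[O:3][C:5](=O)N1CCCC1>>C[N:6](/[CH:9]=[CH:2]\[CH:1]=[O:3])[C:5](=O)N1CCCC1`, N6-C5 has to be made and O3-C5 has to be broken. The step drawn here, read from left to right, is a 1,5-shift of an acyl group from oxygen to nitrogen.

What is the reactant? It has an open chain of five atoms, N6, C9, C2, C1 and O3. N6 bears a methyl group and is double-bonded to C9. C9 is single-bonded to C2, C2 is double-bonded to C1, and C1 carries O3. C9, C2 and C1 each bear one hydrogen.

What sits on O3? O3 is bonded to C5, the carbonyl carbon of a carbamate. C5 also bears the nitrogen of a saturated five-membered pyrrolidine ring.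

What is new in the product? N6-C5 is the new bond, and N6 now bears the methyl group, C9 and C5. N6-C9 drops to a single bond, C9-C2 rises to a double bond, C2-C1 drops to a single bond and C1-O3 rises to a double bond. O3 is now an aldehyde oxygen on C1, and C5 is the carbonyl carbon of a urea.

Electronic energies in the gas phase, barriers from the reactant at its lowest located minimum; both levels on geometries from B3LYP-D3(BJ)/def2-SVP. This step's barrier reads 24.1 kcal/mol at B3LYP/def2-SVP and 19.6 kcal/mol at B3LYP-D3(BJ)/def2-SVP, a move by -4.5 kcal/mol. Over 146 steps of the class, computed alike, that change has a median of -3.3 kcal/mol; its middle eight tenths run from -4.8 kcal/mol to -0.8 kcal/mol: this step lies inside that span. The barrier at B3LYP-D3(BJ)/def2-SVP of a next step computed alike is estimated by its barrier at B3LYP/def2-SVP with the class's median added, give or take 2.5 kcal/mol: in the class itself that held for eight of ten or more of the steps. With nothing added this step's barriers at B3LYP/def2-SVP and at B3LYP-D3(BJ)/def2-SVP lie 4.5 kcal/mol apart; once the median is added the distance is 1.2 kcal/mol (the sum: 20.8 kcal/mol): within the allowance. This step is one of the 146 steps counted.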